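`N#C[C:8]([CH:5]=[CH2:4])=[CH2:9].C[C:2](C1CC1)=[S:3]>>C[C@:2]1(C2CC2)[CH2:4][CH:5]=[C:8](C#N)[CH2:9][S:3]1`

`N#C[C:8]([CH:5]=[CH2:4])=[CH2:9].C[C:2](c1ccccc1)=[S:3]>>C[C@@:2]1(c2ccccc2)[CH2:4][CH:5]=[C:8](C#N)[CH2:9][S:3]1`

Each of the two reactions drawn here, read from left to right, is a hetero-Diels-Alder reaction of a diene with a thiocarbonyl compound.

The cyclopropyl member and the phenyl member differ at one position, the group on C2: a three-membered carbon ring in the cyclopropyl member, a six-membered benzene ring in the phenyl member. The diene is the same in both. It is a chain of four carbons, C4, C5, C8 and C9, in which C4-C5 and C8-C9 are drawn double and C5-C8 is drawn single; C4 and C9 are methylene ends, and C8 bears a cyano group. The partner is a thioketone: C2 is double-bonded to the sulfur atom S3 and carries a methyl group besides the varied group. In both reactions two bonds form, C4-C2 and C9-S3, each joining an end of the diene to one atom of the thiocarbonyl unit. No pair of bonded atoms is separated. C2-S3, C4-C5 and C8-C9 each drop to a single bond, and C5-C8 rises to a double bond. The varied group is bonded directly to C2, an atom at which a new bond forms. Each product is a six-membered ring of five carbons and one sulfur, running C2, C4, C5, C8, C9, S3. Its one ring double bond lies between C5 and C8, the cyano group stays on C8, and C2 carries the methyl group and the varied group.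

Either member's barrier starts from the separated molecules; a gap is called only where it is larger than 1.0 kcal/mol; the kind of energy and the level stay the same throughout: electronic energy, at B3LYP-D3(BJ)/def2-SVP; both media use one set of geometries, optimised in the gas phase.

In the gas phase one finds a barrier of 7.9 kcal/mol for the cyclopropyl member and of 5.0 kcal/mol for the phenyl member; the gap is 2.9 kcal/mol, and the lower barrier is the phenyl member's.

In a conductor-like polarizable continuum model of toluene, the cyclopropyl member has a barrier of 8.2 kcal/mol and the phenyl member one of 5.4 kcal/mol; between the two lies a gap of 2.8 kcal/mol, the phenyl member being the lower.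

With the change of medium the cyclopropyl member's barrier moves by +0.3 kcal/mol and the phenyl member's by +0.4 kcal/mol; with its sign, as the phenyl member's barrier less the cyclopropyl member's, the gap reads -2.9 kcal/mol and then -2.8 kcal/mol: a move of 0.1 kcal/mol.

Taking the counted pairs of the class together, 80 pairs of 107 reactions, the sizes of the moves have these medians: 0.4 kcal/mol for a barrier, 0.2 kcal/mol for a gap; for eight of ten gaps the move is 0.4 kcal/mol or less; the order that is called in the gas phase, in 57 pairs, stands in the conductor-like model of toluene in 57, is turned round in none and is too close to call in none; this pair is one of those counted.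

Where a further pair of the class comes in, the gap in the conductor-like model of toluene is usually found within 0.4 kcal/mol of the gap in the gas phase; a single barrier is another matter: its median move, 0.4 kcal/mol, is at least twice the gap's, 0.2 kcal/mol; how true the continuum model is lies outside these numbers.

With 0.1 kcal/mol, the move of this pair's gap lies within the allowance of 0.4 kcal/mol; the pair's order holds: the phenyl member has the lower barrier in the gas phase and in the conductor-like model of toluene.

How often such an estimate holds was counted on some computed cases of the class; for further cases it may hold less often.

Outside that comparison, on the same geometries, the more reliable ωB97M-V/def2-TZVP gives gas-phase barriers of 14.5 kcal/mol for the cyclopropyl member and 12.4 kcal/mol for the phenyl member.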